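Let us start with what the forecaster had in front of it, and what it lacked. It had the two structures, the bonds that change, the level, the medium and the question. It had no number from the calculation: no energy, no distance, no bond order, no charge. So we put on the board exactly what it saw, and we read it from left to right.

`c1coc([CH:1]=[CH2:8])n1.O=[N+]([O-])c1ccc([C:6](=[O:9])[O:3][OH:7])cc1>>c1coc([C@@H:1]2[CH2:8][O:7]2)n1.O=[N+]([O-])c1ccc([C:6]([OH:9])=[O:3])cc1`

The step drawn here, read from left to right, is an epoxidation of an alkene by a peracid (the Prilezhaev reaction).

Partner A is `[CH2:8]=[CH:1]c1ncco1`, which bears C1 and C8, and partner B is `[O:9]=[C:6]([O:3][OH:7])c1ccc([N+](=O)[O-])cc1`, which bears O3, H7, C6, O7 and O9.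

Let us walk through the drawing atom by atom. C1 carries the oxazole ring and C8 is the methylene end of the double bond. On the other molecule, C6 sits on the benzene ring, para to the nitro group, and holds O9 as its carbonyl oxygen. C6 is also joined to O3, O3 to O7, and O7 to H7. On the right of the arrow, O7 is bonded to both C1 and C8, and the former H7 sits on O9. Three bonds form, C8-O7, C1-O7 and H7-O9, and two break, O7-H7 and O7-O3. C8-C1 drops to a single bond. In the acid on the right, O3-C6 rises to a double bond and C6-O9 drops to a single bond.

What did the forecaster make of this? The forecaster reasoned that the nitro group should make O7 a better electrophile and ease the barrier. It reasoned that the oxazole ring should leave the double bond a somewhat weaker nucleophile. The forecaster judged that these two effects would partly cancel, and it guessed one figure for the barrier above the complex of the partners.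

Then it turned to the saddle point. The forecaster pictured the peroxide bond O7-O3 as stretched but still some way from broken. H7 should stay bound to O7, with the O7-H7 bond stretched only slightly. The new carbon-oxygen bonds should be partly formed and the proton should have moved little. The forecaster concluded that the transition state would sit in the middle of the path.

We leave those lines on the board and open the calculation, beginning with geometry, one bond at a time. The peroxide link goes from an O7-O3 distance of 1.42 Å at the reactant end of the path to an O7-O3 distance of 1.81 Å at the transition state. The forecast of 1.85 Å for O7-O3 is 0.04 Å longer than the calculated value and counts as a hit.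

Now we move along to the hydrogen on the same oxygen, where the path goes from an O7-H7 distance of 0.99 Å at the reactant end of the path to an O7-H7 distance of 1.00 Å at the transition state. On this bond, the forecast of 1.05 Å for O7-H7 is 0.05 Å longer than the calculated value and counts as a hit.

What about the three forming bonds? The saddle point has a C8-O7 distance of 1.93 Å, a C1-O7 distance of 2.31 Å and an H7-O9 distance of 1.69 Å. They arrive at a C8-O7 distance of 1.43 Å at the product end of the path, a C1-O7 distance of 1.45 Å and an H7-O9 distance of 0.99 Å. Looking at the two new contacts to the alkene, C1-O7 at the transition state, 2.31 Å, is longer than C8-O7, 1.93 Å.

Distances alone leave us short of a measure of progress, so we bring in electronic structure. Charges are IAO charges and bond orders are Wiberg bond orders in the IAO basis, at B3LYP-D3(BJ)/def2-SVP. At the alkene, the bond order of C8-O7 at the transition state, 0.38, is larger than that of C1-O7, 0.19. On the peracid side, the bond order of O7-O3 at the transition state, 0.53, is smaller than that of O7-H7, 0.73.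

How far has each bond come? O7-O3 has made 46% of its change in bond order at the transition state, and C8-O7 has made 41% of its change in bond order. C1-O7 has made 21% of its change in bond order. For the hydrogen's two bonds, H7-O9 has made 8% of its change in bond order, and O7-H7 has made 7% of its change in bond order. Across the whole step, on average the several forming and breaking bonds stand at 25% of their change in bond order, with a synchronicity of 0.61 at the transition state. The blind forecast that the transition state would be central does not hold: the transition state is early.

Next we follow the electrons between the molecules. Partner A has given up 0.30 e of charge at the transition state, and partner B has taken up 0.30 e of charge at the transition state. At the acid end of the peroxide link, the charge goes from a charge of -0.16 e on O3 at the reactant end of the path to a charge of -0.32 e on O3 at the transition state. On the orbital side, the gap from the HOMO of partner A to the LUMO of partner B at B3LYP-D3(BJ)/def2-SVP, 3.1 eV, is smaller than the gap from the HOMO of partner B to the LUMO of partner A at B3LYP-D3(BJ)/def2-SVP, 6.7 eV.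

Now we come to energies. Unless the sentence names something else, read every energy as enthalpy at ωB97X-D/def2-TZVP on geometries from B3LYP-D3(BJ)/def2-SVP in the gas phase and every barrier as measured from the complex of the two partners. We begin with what each molecule pays to reach its shape at the saddle point, and there the electronic distortion energy of partner B at B3LYP-D3(BJ)/def2-SVP in the gas phase, 24.0 kcal/mol, is larger than that of partner A, 2.6 kcal/mol. Between the two distorted molecules the calculation has an electronic interaction energy of -15.0 kcal/mol between the two distorted partners at the transition state at B3LYP-D3(BJ)/def2-SVP in the gas phase. The 2.6 kcal/mol of electronic energy to distort partner A, the 24.0 kcal/mol of electronic energy to distort partner B and the electronic interaction energy of -15.0 kcal/mol between them add up to the barrier of 11.6 kcal/mol in electronic energy above the separated molecules at B3LYP-D3(BJ)/def2-SVP in the gas phase.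

We have two entries left to write on the board. For the step as drawn, the calculation reaches a reaction energy of -49.0 kcal/mol at ωB97X-D/def2-TZVP//B3LYP-D3(BJ)/def2-SVP in the gas phase, in enthalpy, between the minima at the two ends of the path. The climb itself comes out as a 29.1 kcal/mol barrier at ωB97X-D/def2-TZVP//B3LYP-D3(BJ)/def2-SVP in the gas phase, in enthalpy, above the complex of the two partners. The blind forecast of 15.0 kcal/mol for the barrier in enthalpy above the complex of the two partners at ωB97X-D/def2-TZVP//B3LYP-D3(BJ)/def2-SVP in the gas phase lies 14.1 kcal/mol under the calculated value.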